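Here is the step on the board: `[H]/[N:1]=[CH:7]/[CH:6](C)[CH2:3][CH:4](C)N>>C/[CH:6]=[CH:7]\[NH2:1].C[C:4](N)=[CH2:3]`. What sits on the reacting atoms? C4 carries a methyl group, an amino group and the hydrogen H4. Its neighbour C3 is a methylene carbon, joined to C6. C6 carries a methyl group and is bonded to C7, and C7 is double-bonded to N1, which holds one hydrogen of its own.

What has to happen to get from left to right? You see two products, so the chain must come apart, and the cut is at C3-C6, which breaks. H4 moves from carbon to nitrogen: C4-H4 breaks and N1-H4 forms. C4-C3 rises to a double bond, C7-C6 rises to a double bond, and N1-C7 drops to a single bond. Count them: one bond forms, two break, three change their order.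

The saddle point of this step and the minima on both sides were optimised at B3LYP-D3(BJ)/def2-SVP, and at the saddle point the reacting atoms form a ring of six atoms. Every other level you meet today is a single point on those structures. So two questions are open. How high is the barrier at the level of the geometry? And how far does that number differ from level to level?

Unless something else is named, an energy here is an electronic energy at B3LYP-D3(BJ)/def2-SVP in the gas phase, and a barrier is counted from the minimum at the reactant end of the path. The calculation gives a 51.8 kcal/mol barrier in electronic energy above the minimum at the reactant end of the path at B3LYP-D3(BJ)/def2-SVP in the gas phase. For the step as a whole it has an 11.0 kcal/mol reaction energy in electronic energy between the minima at the two ends of the path at B3LYP-D3(BJ)/def2-SVP in the gas phase.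

Now take the other levels one at a time. Start with B3LYP/def2-SVP, which keeps the basis set. Here the saddle point comes out with a 53.2 kcal/mol barrier in electronic energy above the minimum at the reactant end of the path at B3LYP/def2-SVP//B3LYP-D3(BJ)/def2-SVP in the gas phase. The two ends of the path are separated by a 9.0 kcal/mol reaction energy in electronic energy between the minima at the two ends of the path at B3LYP/def2-SVP//B3LYP-D3(BJ)/def2-SVP in the gas phase. And the shift? Set against B3LYP-D3(BJ)/def2-SVP, B3LYP/def2-SVP//B3LYP-D3(BJ)/def2-SVP raises the barrier, counted from the minimum at the reactant end of the path, by 1.4 kcal/mol, both in electronic energy in the gas phase.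

Move on to M06-2X/def2-TZVP, which brings another basis set. You now read a 57.0 kcal/mol barrier in electronic energy above the minimum at the reactant end of the path at M06-2X/def2-TZVP//B3LYP-D3(BJ)/def2-SVP in the gas phase. Beside it stands an 11.4 kcal/mol reaction energy in electronic energy between the minima at the two ends of the path at M06-2X/def2-TZVP//B3LYP-D3(BJ)/def2-SVP in the gas phase. What is the shift this time? Set against B3LYP-D3(BJ)/def2-SVP, M06-2X/def2-TZVP//B3LYP-D3(BJ)/def2-SVP raises the barrier, counted from the minimum at the reactant end of the path, by 5.3 kcal/mol, both in electronic energy in the gas phase.

One single point remains. The same saddle point carries a 59.1 kcal/mol barrier in electronic energy above the minimum at the reactant end of the path at ωB97M-V/def2-TZVP//B3LYP-D3(BJ)/def2-SVP in the gas phase. The step as a whole comes to a 13.1 kcal/mol reaction energy in electronic energy between the minima at the two ends of the path at ωB97M-V/def2-TZVP//B3LYP-D3(BJ)/def2-SVP in the gas phase. And the shift here? Set against B3LYP-D3(BJ)/def2-SVP, ωB97M-V/def2-TZVP//B3LYP-D3(BJ)/def2-SVP raises the barrier, counted from the minimum at the reactant end of the path, by 7.3 kcal/mol, both in electronic energy in the gas phase.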